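On seeing `C[B:8](C)[C@H:1]1[CH:6]=[CH:2][CH:9]=[C:3]1Br>>C[B:8](C)[C@@:3]1(Br)[CH:1]=[CH:6][CH:2]=[CH:9]1`, the forecaster thought of the empty p orbital on boron ahead of everything else.

As drawn, from left to right, this step is a [1,5]-sigmatropic shift of a boryl group around a cyclopentadiene ring.

Before any estimate, what does the drawing itself fix? The ring has five carbons. In the reactant, the boron with its two methyl groups and a hydrogen stand on C1, the bromine stands on C3, and the two ring double bonds are C2-C6 and C3-C9. In the product, boron and bromine share C3, and C1 keeps its hydrogen. B8-C3 forms and B8-C1 breaks. C1-C6 and C9-C2 rise to a double bond, while C3-C9 and C2-C6 drop to a single bond.

What would such a step cost? The forecaster reasoned that the empty orbital could accept electron density from the diene while the old bond loosened. It reasoned that the barrier should be low for that reason. What would the saddle point look like? The forecaster pictured a bridged arrangement with boron partly bonded to both C1 and C3. How would the bromine on C3 enter? The forecaster argued that the halogen would weaken the carbon-boron bond being made and leave the product somewhat less stable than the reactant. That asymmetry should shift the saddle point a little toward the product. B8-C3 was thought to end up somewhat shorter than B8-C1 there. The forecaster expected both to stay long beside a normal carbon-boron single bond. The two contacts should still be of comparable length, with the ring about halfway between its two diene patterns. The forecaster concluded that the transition state would be central.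

Now the calculation, one question at a time. Is there a saddle point between the two ends at all? The calculation locates one with a single imaginary frequency of 325i cm-1. How long are the two partial bonds there? The ends of the path provide the yardstick, with a B8-C1 distance of 1.61 Å at the reactant end of the path and a B8-C3 distance of 1.61 Å at the product end of the path. Take the forming bond. The optimised saddle point has a B8-C3 distance of 1.81 Å at the transition state; the forecast of 1.86 Å for B8-C3 came out 0.05 Å too long, which counts as a hit. Then the breaking bond. The same structure has a B8-C1 distance of 1.81 Å; the forecast of 1.95 Å for B8-C1 came out 0.14 Å too long, which counts as a hit. Setting the two side by side, B8-C3 at the transition state, 1.81 Å, and B8-C1, 1.81 Å, are about the same.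

A distance tells how far apart two atoms stand; what has to be known next is how much bond each contact carries. The bond orders are of Wiberg's kind, in the IAO basis and the charges are IAO charges, at B3LYP-D3(BJ)/def2-SVP. The saddle point has a bond order of 0.53 for B8-C3 at the transition state and a bond order of 0.51 for B8-C1. What of the ring, where the double bonds have to move? There the calculation has a bond order of 1.30 for C1-C6 and a bond order of 1.48 for C9-C2. Beside them stand a bond order of 1.25 for C3-C9 and a bond order of 1.41 for C2-C6. How is the motion across the saddle point shared out? B8-C3 makes up 54% of the stretching of the two forming and breaking bonds in the imaginary mode, and B8-C1 makes up 46% of the stretching of the two forming and breaking bonds in the imaginary mode. And how far has each bond come between the two ends? B8-C3 has made 58% of its change in bond order at the transition state, and B8-C1 has made 46% of its change in bond order. On average the two forming and breaking bonds stand at 52% of their change in bond order. The blind forecast that the transition state would be central holds: the transition state is central.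

Only now can the energy be asked about, and its terms have to be stated first: what follows is electronic energy at ωB97M-V/def2-TZVP on geometries from B3LYP-D3(BJ)/def2-SVP in the gas phase wherever nothing else is named, with each barrier counted from the reactant at its lowest located minimum. How do the two ends of the step compare? The calculation assigns the step a 2.0 kcal/mol reaction energy in electronic energy between the separate, relaxed molecules of the two sides at ωB97M-V/def2-TZVP//B3LYP-D3(BJ)/def2-SVP in the gas phase. Does a continuum medium move the climb? Going from the gas phase to the SMD (solvation model based on density) continuum model of toluene at B3LYP-D3(BJ)/def2-SVP, in electronic energy, moves the barrier, counted from the reactant at its lowest located minimum, by 0.1 kcal/mol, which counts as about the same. Going from the gas phase to the SMD (solvation model based on density) continuum model of acetonitrile at B3LYP-D3(BJ)/def2-SVP, in electronic energy, moves the barrier, counted from the reactant at its lowest located minimum, by 0.1 kcal/mol, which counts as about the same. And how high is the climb by each method? On the geometries optimised at B3LYP-D3(BJ)/def2-SVP, the saddle point's and those of the minima on both sides, the barrier in electronic energy above the reactant at its lowest located minimum in the gas phase comes to 9.7 kcal/mol at B3LYP-D3(BJ)/def2-SVP, 10.2 kcal/mol at B3LYP/6-31G(d), 7.5 kcal/mol at M06-2X/6-31G(d), 10.3 kcal/mol at ωB97X-D/def2-TZVP and 9.0 kcal/mol at ωB97M-V/def2-TZVP. The blind forecast of 14.0 kcal/mol for the barrier in electronic energy above the reactant at its lowest located minimum at ωB97M-V/def2-TZVP//B3LYP-D3(BJ)/def2-SVP in the gas phase came out 5.0 kcal/mol too high.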